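`C[CH:9]=[C:4](O)O.C/[CH:1]=[N:8]/N`

In one molecule, the alkene carbon C4 carries two hydroxyl groups and its neighbour C9 carries a methyl group and a hydrogen; in the other, C1 carries a methyl group and a hydrogen and is double-bonded to N8, which carries an amino group. The reaction as drawn is `C[CH:9]=[C:4](O)O.C/[CH:1]=[N:8]/N>>C[CH:9]1[C:4](O)(O)[N:8](N)[CH:1]1C`. The bonds C1-C9 and N8-C4 form, C4-C9 drops to a single bond, and C1-N8 drops to a single bond. The product is a four-membered ring of C1, C9, C4 and N8, with both hydroxyl groups on C4 and the amino group on N8. At the saddle point, the reacting atoms form a ring of four atoms. That saddle point and the minima on both sides were optimised at B3LYP-D3(BJ)/def2-SVP in gas phase; each other level is a single point on those geometries. How high is the barrier at the geometry's own level? What does each other level give? By how much does each differ from the geometry's own level? Energies are given in electronic energy at B3LYP-D3(BJ)/def2-SVP in the gas phase, unless something else is named, and a barrier is counted from the separated molecules. For this step, the calculation arrives at a barrier in electronic energy above the separated molecules at B3LYP-D3(BJ)/def2-SVP in the gas phase that comes to 51.6 kcal/mol. A single point with the basis set of the optimisation yields a barrier in electronic energy above the separated molecules at B3LYP/def2-SVP//B3LYP-D3(BJ)/def2-SVP in the gas phase that comes to 59.5 kcal/mol. The next single point yields a barrier in electronic energy above the separated molecules at M06-2X/def2-TZVP//B3LYP-D3(BJ)/def2-SVP in the gas phase that comes to 54.9 kcal/mol. A further single point yields a barrier in electronic energy above the separated molecules at ωB97M-V/def2-TZVP//B3LYP-D3(BJ)/def2-SVP in the gas phase that comes to 52.8 kcal/mol. The differences from the geometry's own level come next, with the levels in the same order. To begin with, going from B3LYP-D3(BJ)/def2-SVP to B3LYP/def2-SVP//B3LYP-D3(BJ)/def2-SVP, in electronic energy in the gas phase, raises the barrier, counted from the separated molecules, by 7.9 kcal/mol. Next, going from B3LYP-D3(BJ)/def2-SVP to M06-2X/def2-TZVP//B3LYP-D3(BJ)/def2-SVP, in electronic energy in the gas phase, raises the barrier, counted from the separated molecules, by 3.3 kcal/mol. Finally, going from B3LYP-D3(BJ)/def2-SVP to ωB97M-V/def2-TZVP//B3LYP-D3(BJ)/def2-SVP, in electronic energy in the gas phase, raises the barrier, counted from the separated molecules, by 1.2 kcal/mol.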